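`CCC[C:6]#[N+:7][S-:8].CNC(=O)[CH:2]=[CH2:9]>>CCC[C:6]1=[N:7][S:8][C@@H:2](C(=O)NC)[CH2:9]1`

`CCC[C:6]#[N+:7][S-:8].CS[CH:2]=[CH2:9]>>CCC[C:6]1=[N:7][S:8][C@H:2](SC)[CH2:9]1`

The two reactions drawn here belong to one class: read from left to right, each is a 1,3-dipolar cycloaddition of a nitrile sulfide to an alkene.

What stays the same in both reactions is the nitrile sulfide. A propyl group sits on C6, C6 is triple-bonded to N7, and S8 is attached to N7; N7 carries the formal positive charge and S8 the formal negative charge. The partner in each case is an alkene with a double bond between C2 and C9, where C9 is a methylene end and C2 bears one hydrogen and one substituent. In both reactions two bonds form, C6-C9 and S8-C2, and no bond breaks as drawn. C9-C2 drops to a single bond, and C6-N7 stands as a double bond in the product. The one group that is changed sits on C2, an atom that gains a bond. The methylcarbamoyl member has there a carbonyl carbon attached to C2, with an oxygen and a nitrogen bearing a methyl group. The methylthio member has a sulfur attached to C2, with a methyl group on that sulfur. Each product is a five-membered ring holding one sulfur, one nitrogen and three carbons. The ring runs C6, N7, S8, C2, C9 and back to C6, with the propyl group on C6 and C9 as its methylene.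

No lower barrier is named where the two lie within 1.0 kcal/mol; the barriers are given in electronic energy, in the gas phase; both members' barriers are counted from the separated molecules; both levels use one set of geometries, optimised at B3LYP-D3(BJ)/def2-SVP. The methylcarbamoyl member's barrier stands at 6.0 kcal/mol and the methylthio member's at 8.0 kcal/mol at M06-2X/def2-TZVP: the methylcarbamoyl member has the lower barrier, by 2.0 kcal/mol. The barriers at ωB97M-V/def2-TZVP are 4.8 kcal/mol for the methylcarbamoyl member and 7.3 kcal/mol for the methylthio member; between the two lies a gap of 2.5 kcal/mol, the methylcarbamoyl member being the lower. Set against M06-2X/def2-TZVP, ωB97M-V/def2-TZVP moves the methylcarbamoyl member's barrier by -1.2 kcal/mol and the methylthio member's by -0.7 kcal/mol; taken as the methylthio member's barrier less the methylcarbamoyl member's, the gap is +2.0 kcal/mol at M06-2X/def2-TZVP and +2.5 kcal/mol at ωB97M-V/def2-TZVP, a move of 0.5 kcal/mol. Among 1,039 counted pairs that 586 reactions of the class form, a gap moves by 0.3 kcal/mol in the median where a barrier moves by 1.3 kcal/mol (sizes alone), and by 0.5 kcal/mol or less in eight pairs of ten; counted over the 696 pairs whose gap is called at M06-2X/def2-TZVP: the same order at ωB97M-V/def2-TZVP in 641, the other order in none, too close to call in 55; the count takes in this pair too. Should a further pair of this class come up, the gap at M06-2X/def2-TZVP stands for the gap at ωB97M-V/def2-TZVP, give or take 0.5 kcal/mol in eight cases of ten; the barriers themselves move at least twice as far: 1.3 kcal/mol in the median against 0.3 kcal/mol; these numbers leave aside how near either level comes to the truth. The gap of this pair moves by 0.5 kcal/mol, which lies within the 0.5 kcal/mol that covers eight cases of ten; the methylcarbamoyl member has the lower barrier at M06-2X/def2-TZVP and at ωB97M-V/def2-TZVP alike: the order holds.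

How often such an estimate holds was counted on some computed cases of the class; for further cases it may hold less often.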